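`CC(C)O[C:9](=[O:7])[CH:5]=[C:3]=[O:6].C[C:4]#[CH:2]>>CC(C)O[c:9]1[o:7][cH:2][c:4](C)[c:3](=[O:6])[cH:5]1`

`C1CCC([C:9]([CH:5]=[C:3]=[O:6])=[O:7])C1.C[C:4]#[CH:2]>>C[c:4]1[c:3](=[O:6])[cH:5][c:9](C2CCCC2)[o:7][cH:2]1`

The two reactions shown share their class: either one, taken from left to right as drawn, is a [4+2] cycloaddition of an alpha-oxoketene with an alkyne to a 4H-pyran-4-one.

One change separates the two reactions: the isopropoxy member has an isopropoxy group on C9, joined through its oxygen, and the cyclopentyl member has a cyclopentyl ring there, joined through a ring carbon. On the left of each stand two molecules. One is the alpha-oxoketene, with O7, C9, C5, C3 and O6 in a row. The other is the alkyne, its triple bond running between C2, which bears hydrogen, and C4, which bears methyl. On the right of each stands one molecule with a six-membered ring. The ring runs O7, C2, C4, C3, C5, C9 and back to O7, with O6 on C3 outside it. Two bonds are new on the right: O7-C2 forms and C3-C4 forms, and these close the ring. No bond is gone outright. O7-C9 drops to a single bond, C5-C3 drops to a single bond, and C9-C5 rises to a double bond. C2-C4, triple on the left, is double on the right. The changed group stands on C9 on both sides, an atom whose own bonds change. C9 is bonded to O7, one end of the new O7-C2 bond, and to C5, which is bonded to C3, one end of the new C3-C4 bond.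

Both reaction energies are defined alike: the difference between the separate, relaxed molecules of the two sides, with the left-hand side subtracted; reaction energies are ranked with their signs, the more negative being the lower, and not ranked at 1.0 kcal/mol or less apart; the four reaction energies are electronic energies, computed for the gas phase; at neither level is a structure relaxed again: reactants and products stand as optimised at B3LYP-D3(BJ)/def2-SVP.

At M06-2X/def2-TZVP, -42.5 kcal/mol is computed as the reaction energy of the isopropoxy member, -55.9 kcal/mol as that of the cyclopentyl member, so that the cyclopentyl member lies 13.4 kcal/mol lower.

At ωB97M-V/def2-TZVP the isopropoxy member shows a reaction energy of -42.3 kcal/mol, the cyclopentyl member one of -56.3 kcal/mol; the two differ by 14.0 kcal/mol, with the cyclopentyl member the lower.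

The difference, the cyclopentyl member's reaction energy less the isopropoxy member's, is itself a reaction energy: that of a formal exchange, the cyclopentyl member's reaction run forwards and the isopropoxy member's run backwards.

Between M06-2X/def2-TZVP and ωB97M-V/def2-TZVP the shifts in reaction energy are +0.2 kcal/mol for the isopropoxy member, -0.4 kcal/mol for the cyclopentyl member; the difference was -13.4 kcal/mol and becomes -14.0 kcal/mol: a change of 0.6 kcal/mol.

In this class, where 333 pairs of 229 reactions are counted, one reaction energy shifts by 0.5 kcal/mol and a pair's difference by 0.3 kcal/mol (median sizes); in eight pairs out of ten the difference changes by 0.6 kcal/mol at most; 214 pairs can be ranked at M06-2X/def2-TZVP, and at ωB97M-V/def2-TZVP the ranking is unchanged in 202, reversed in none and lost, as too close, in 12; this pair is part of that count.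

For one more pair from the class, take the difference at ωB97M-V/def2-TZVP to be its value at M06-2X/def2-TZVP: within 0.6 kcal/mol of that value eight times out of ten; in 202 of the 214 ranked pairs the lower member stays the same; one reaction energy alone shifts by 0.5 kcal/mol in the median, more than the 0.3 kcal/mol of a difference but short of double; the 0.6 kcal/mol reflects how the differences scatter, not how accurate either level is.

This pair's own difference changes by 0.6 kcal/mol between the two settings, within the rule's 0.6 kcal/mol; at M06-2X/def2-TZVP as at ωB97M-V/def2-TZVP, the lower reaction energy belongs to the cyclopentyl member.

How often such an estimate holds was counted on some computed cases of the class; for further cases it may hold less often.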